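`C[c:4]1[n:6][n:9](-c2cccc(C(=O)C(F)(F)F)c2)[c:3](=O)[o:8]1`

Start with what sits on the reacting atoms: C4 carries a methyl group, N9 carries a benzene ring, and C3 carries a carbonyl oxygen: `C[c:4]1[n:6][n:9](-c2cccc(C(=O)C(F)(F)F)c2)[c:3](=O)[o:8]1>>C[C:4]#[N+:6][N-:9]c1cccc(C(=O)C(F)(F)F)c1.O=[C:3]=[O:8]`. As drawn, from left to right, this step is a loss of carbon dioxide from a 1,3,4-oxadiazol-2(3H)-one to a nitrile imine. What else stands on that benzene ring? Meta to N9 you find a trifluoroacetyl group, a ketone carbonyl whose carbon bears a trifluoromethyl group. Now take the reactant's ring: it has five members, C4, N6, N9, C3 and O8, and the molecule holds no formal charge. C4 is joined to N6 by a double bond and to O8 by a single bond, N6 is singly bonded to N9, and C3 stands between N9 and O8. Which bonds break? C4-O8 breaks, and N9-C3 breaks in the same step. What do C3 and O8 become? C3-O8 rises to a double bond, and C3, O8 and the carbonyl oxygen make up `O=C=O`. And the other product? C4-N6 rises to a triple bond in `C[C:4]#[N+:6][N-:9]c1cccc(C(=O)C(F)(F)F)c1`, an open chain of C4, N6 and N9. N6 carries a formal positive charge there and N9 a formal negative one, and the two cancel. The level is B3LYP-D3(BJ)/def2-SVP throughout, and the kind of energy is electronic; barriers are heights above the reactant at its lowest located minimum; every structure stays as optimised in the gas phase; a solvent model changes the energy alone. This step's barrier stands at 53.4 kcal/mol in the gas phase and at 51.4 kcal/mol in a conductor-like polarizable continuum model of toluene; that makes a shift of -2.0 kcal/mol. Among the steps counted for the class, 111 in all, eight of ten shifts lie from -2.8 kcal/mol to -1.4 kcal/mol, around a median of -2.1 kcal/mol; this step, itself counted, lies within that span. As for a further step of this class, to get the barrier in the conductor-like model of toluene, take 2.1 kcal/mol off the one in the gas phase, plus or minus 0.7 kcal/mol, the farthest that the span runs from its median; the margin is as wide as the shift scatters in the class and says nothing of a model's accuracy. Carried out on this step, the rule gives 53.4 kcal/mol less 2.1 kcal/mol, that is 51.3 kcal/mol, while the conductor-like model of toluene gives 51.4 kcal/mol; the gap, 0.1 kcal/mol, lies inside the margin; the barrier in the gas phase, left as it is, lies 2.0 kcal/mol from the value computed in the conductor-like model of toluene.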